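Which bonds have to be made and which broken in `COC(=O)[C:5](C)=[N+:6]=[N-:4].N#C[C:3]#[C:9]C#N>>COC(=O)[C@:5]1(C)[N:6]=[N:4][C:9](C#N)=[C:3]1C#N`? C5-C3 and N4-C9 are the two bonds that form. No bond is lost outright. C5-N6 drops to a single bond, and C3-C9 goes from a triple bond to a double bond. N6-N4 is drawn as a double bond on both sides of the arrow.

What does each partner bring to these bonds? One partner is a diazo compound. C5 carries a methyl group and a methyl ester group and is joined by a double bond to N6, which bears the formal positive charge. N4 stands at the end of the chain and bears the formal negative charge. The other partner is an alkyne with the carbons C3 and C9, each bearing one cyano group. Its two ends are alike as drawn, so the label C3 simply marks the carbon that meets C5.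

What does the drawn product look like? Going round the ring, C5 is bonded to N6, N6 to N4, N4 to C9, C9 to C3 and C3 back to C5, which makes a five-membered ring. The formal charges are gone. C5 now has four single bonds, to the ester carbon, the methyl group, N6 and C3, and these four different neighbours make it a stereocentre. The cyano groups stay on C9 and C3.

What shape does the path pass through? At the saddle point the reacting atoms form a ring of five atoms, and the ester carbonyl group is s-trans to the reacting C5-N6 double bond.

How high is the barrier to this ring closure? Energies are electronic, at B3LYP-D3(BJ)/def2-SVP; the barrier is counted from the complex of the two partners; each number in a solvent rests on single points at the gas-phase geometries and is set against the gas phase; 0.5 kcal/mol or less counts as about the same. For the closure at C5-C3 and N4-C9 the calculation gives a barrier of 15.5 kcal/mol in the gas phase. The atoms at stake remain C5, N6, N4, C9 and C3.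

In the conductor-like model acetonitrile lowers the barrier by 3.3 kcal/mol and toluene lowers it by 1.7 kcal/mol. In SMD acetonitrile lowers the barrier by 3.4 kcal/mol and toluene lowers it by 1.4 kcal/mol. The conductor-like model and SMD lie within 0.5 kcal/mol of each other in the barrier, for each solvent.

By charge is meant the IAO charge. The labelled atoms are the diazo carbon C5, its nitrogens N6 and N4, and the alkyne carbons C3 and C9; at them C5-C3 and N4-C9 form, C5-N6 drops to a single bond, C3-C9 goes from a triple bond to a double bond, and N6-N4 stands double as drawn on both sides. The labelled atoms bear 0.13 e less charge, whatever its sign, at the transition state than at the reactant end of the path. Of every 100 steps computed alike whose labelled atoms bear over 0.10 e less charge, signs aside, at the transition state, acetonitrile in the conductor-like model lowers the barrier in 31, leaves it about the same in 36 and raises it in 33: this step is one of the 31 with the lower barrier; in SMD acetonitrile lowers this step's barrier.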